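How far along its path does the saddle point of the step `C[n:8]1[n:5][n:7][c:1](-c2ccccc2-c2ccccc2Cl)[n:6]1>>C[N-:8][N+:6]#[C:1]c1ccccc1-c1ccccc1Cl.[N:5]#[N:7]` lie, and does this step go with its class?

Two bonds have to be broken, C1-N7 and N8-N5, and two others, C1-N6 and N5-N7, join atoms already bonded in the reactant and end as the triple bonds drawn in the products. The step drawn here, read from left to right, is a loss of dinitrogen from a 2,5-disubstituted tetrazole to a nitrile imine.

The reactant is a five-membered ring of one carbon atom and four nitrogen atoms. Going round it from the carbon, C1 is bonded to N7, N7 to N5, N5 to N8, N8 to N6, and N6 back to C1. N8 carries the methyl group. C1 carries an aryl group, a phenyl ring attached through one of its carbons. On the carbon next to that point of attachment, this phenyl ring holds a second phenyl ring, and the second ring has a chlorine atom on the carbon next to the link between the two rings. N5, N6 and N7 carry no substituent, so the two substituted ring atoms, C1 and N8, are both neighbours of N6.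

Each of the two breaking bonds joins a ring atom that stays in the organic product to a ring atom that goes into dinitrogen: C1 and N8 stay, N7 and N5 go. Breaking C1-N7 and N8-N5 opens the ring at two places, and the N5-N7 unit departs as `[N:5]#[N:7]`. What remains is the open chain of C1, N6 and N8 in `C[N-:8][N+:6]#[C:1]c1ccccc1-c1ccccc1Cl`. There C1 still holds the aryl group and is joined to N6 by the triple bond. N6 bears the positive formal charge, and N8, still holding the methyl group, bears the negative formal charge. The reactant is drawn with no formal charges. The bonds inside the aryl group and the bond from N8 to the methyl group are drawn alike on both sides of the reaction, and the changes all lie among C1, N5, N6, N7 and N8.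

A bond's progress is the share made of its change in Wiberg bond order from end to end of the path; the energies, electronic, in the gas phase, at B3LYP-D3(BJ)/def2-SVP, count from the minimum at the reactant end of the path. This step's barrier is 42.0 kcal/mol and its reaction energy +21.2 kcal/mol. The saddle point has C1-N7 at 1.81 Å (bond order 0.52) and N8-N5 at 2.14 Å (bond order 0.34). There the two breaking bonds have come 68% of their way on the mean; in its class, 215 steps computed alike, the median is 68% and eight of ten lie between 67% and 70%: this step lies at that median. Halved at the median of their reaction energies, +18.9 kcal/mol, these steps show a median of 68% at the saddle points of the less uphill half and of 68% in the other half: within a point of each other: in this class the two halves do not part; this step is of the more uphill half. Over 116 classes computed alike the classes' saddle points lie at a median of 27% in the most downhill third of the classes, by their median reaction energies (-107.7 kcal/mol to -31.9 kcal/mol), of 40% in the middle third and of 51% in the third at the uphill end (-6.0 kcal/mol to +37.8 kcal/mol); this step's class, at +18.9 kcal/mol, stands in the last third; for related steps textbooks know this direction, the more downhill the earlier the saddle point, as the Hammond postulate. In this step's class the bonds have come within 2 points of the class's median in eight of ten or more of the steps: so much to allow for on a next step of the class.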